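One reactant, `c1ccc([N-:4][N+:8]#[CH:2])cc1`, carries a phenyl ring on N4. N4 is bonded to N8, and N8 is bonded to C2, a terminal carbon with a single hydrogen on it. As drawn, N4 bears the negative formal charge, N8 bears the positive one, and C2-N8 is a triple bond. The other reactant, `CS(=O)(=O)/[CH:1]=[CH:9]/C`, has a methylsulfonyl group on C1 and a methyl group on C9, and each of these two carbons also carries one hydrogen. The reaction as drawn joins C2 to C1 and N4 to C9: `c1ccc([N-:4][N+:8]#[CH:2])cc1.CS(=O)(=O)/[CH:1]=[CH:9]/C>>CS(=O)(=O)[C@H:1]1[CH:2]=[N:8][N:4](c2ccccc2)[C@@H:9]1C`. The step drawn here, read from left to right, is a 1,3-dipolar cycloaddition of a nitrile imine to an alkene.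

Two bonds form, C2-C1 and N4-C9. C1-C9 drops to a single bond, and C2-N8 is drawn double in the product `C[C@@H:9]1[C@@H:1](S(C)(=O)=O)[CH:2]=[N:8][N:4]1c1ccccc1`, where neither N4 nor N8 carries a formal charge. The ring of that product has five atoms: C1, C2, N8, N4 and C9. C2 keeps its hydrogen, C1 keeps the methylsulfonyl group, C9 keeps the methyl group and N4 keeps the phenyl ring. N4 and C9 are neighbours in the ring, as are C9 and C1, so the carbon with the methyl group stands between the nitrogen with the phenyl ring and the carbon with the sulfonyl group.

The drawing settles how the atoms of the product are connected; the height of the barrier and the place of the transition state are for the calculation to say. Throughout, unless the sentence names something else, read every energy as electronic energy at B3LYP-D3(BJ)/def2-SVP in the gas phase and every barrier as measured from the complex of the two partners. Likewise, charges are IAO charges and bond orders are Wiberg bond orders in the IAO basis.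

The atoms to watch are C2 and C1, and N4 and C9: in the calculation, the point at 25% of the stretch of the path in which the bonds change has an electronic energy at B3LYP-D3(BJ)/def2-SVP in the gas phase of 7.8 kcal/mol above the complex of the two partners, with 2.46 Å for C2-C1 (bond order 0.14), 2.47 Å for N4-C9 (0.14).

Where on the path does the transition state lie? The transition state comes at 36% of the stretch of the path in which the bonds change. How high does it stand? The calculation finds a barrier of 8.7 kcal/mol in electronic energy above the complex of the two partners at B3LYP-D3(BJ)/def2-SVP in the gas phase. Beside it stands a barrier of 10.1 kcal/mol in electronic energy above the complex of the two partners at ωB97M-V/def2-TZVP//B3LYP-D3(BJ)/def2-SVP in the gas phase. How far have the bond changes come at that transition state? Judged by how far the bond changes have come at the transition state, 24% on average (under 40% early, over 60% late), the transition state is early; the per cent of the stretch says where it lies on the way, which is another measure. The path has a single stage.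

The labels to read again are C2-C1 and N4-C9: the point at 77% of the stretch of the path in which the bonds change has an electronic energy at B3LYP-D3(BJ)/def2-SVP in the gas phase of 17.7 kcal/mol below the complex of the two partners, with 1.70 Å for C2-C1 (bond order 0.86), 1.96 Å for N4-C9 (0.68). The path goes on beyond the point at 77% of that stretch: the energy there is still 34.4 kcal/mol above the minimum at the product end of the path. The computed step carries a -52.1 kcal/mol reaction energy in electronic energy between the minima at the two ends of the path at B3LYP-D3(BJ)/def2-SVP in the gas phase.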